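Which bonds have to be made and broken in `C=[C:9]([N:7]=[C:5](C)C)[O:4]C>>C=[C:9]=[N:7][C:5](C)(C)[O:4]C`? C5-O4 has to form and C9-O4 has to break. A class means here the same pattern of bonds that form, break or change their order, between the same elements; its members are steps of two public data sets, computed anew.

Now take the reactant apart with your eyes. What does C9 carry? It has three neighbours: a terminal methylene carbon joined to it by a double bond, the oxygen O4, and the nitrogen N7. O4 is bound to C9 on one side and to a methyl group on the other, so C9 bears a methoxy group. N7 carries no hydrogen; it has a single bond to C9 and a double bond to C5. And C5? It bears two methyl groups and no hydrogen. You can trace an open chain of four heavy atoms from the methylene end through C9 and N7 to C5. The molecule has no ring, and every atom is neutral as drawn.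

What has to happen? Reactant and product are isomers, and the methoxy group ends on C5, with its methyl group still on O4. C9-O4 breaks and C5-O4 forms in the same step. N7 stays bound to both carbons: C5-N7 drops to a single bond, and C9-N7 rises to a double bond. At the saddle point the reacting atoms O4, C9, N7 and C5 form a ring of four atoms. What is new in the product? C9 now stands between two double bonds, one to the methylene carbon and one to N7, and C5 is a saturated carbon bearing two methyl groups, O4 and N7.

On geometries from B3LYP-D3(BJ)/def2-SVP throughout: electronic energies in the gas phase, with barriers from the minimum at the reactant end of the path. This step's barrier reads 58.2 kcal/mol at B3LYP/def2-SVP and 57.0 kcal/mol at B3LYP-D3(BJ)/def2-SVP, a move by -1.2 kcal/mol. The class's own record, 72 steps computed alike: a median move of -0.7 kcal/mol, eight of ten from -1.3 kcal/mol to -0.2 kcal/mol: this step lies inside that span. What to allow for on a next step of this class computed alike: 0.6 kcal/mol around the barrier at B3LYP/def2-SVP with the class's median added, as in eight of ten or more of these steps. On this step itself 58.2 kcal/mol with the median added gives 57.5 kcal/mol, 0.5 kcal/mol from the 57.0 kcal/mol at B3LYP-D3(BJ)/def2-SVP: within that allowance; taken as it is, the barrier at B3LYP/def2-SVP misses that at B3LYP-D3(BJ)/def2-SVP by 1.2 kcal/mol; this step is one of the 72 steps counted.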